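A: Begin with what the forecaster could see. It had the two drawn structures, `C[C:8](=[O:5])[NH:9][CH2:6]O` and `[H]/N=C(\C)OCO`, the list of bonds that change, the method and the medium. It had no energy, no length and no bond order from any calculation.

B: And what do the structures say by themselves?

A: The hydroxymethyl carbon C6 sits on the amide nitrogen N9 in the reactant and on the former carbonyl oxygen O5 in the product. C6-N9 breaks and C6-O5 forms. Between them stands C8, which carries the methyl group. C8-O5 drops to a single bond, and C8-N9 rises to a double bond. The reacting atoms C6, N9, C8 and O5 make a ring of four atoms at the transition state.

B: How did the forecaster get from there to a barrier?

A: The forecaster reasoned that a saturated carbon migrating across four centres would pay for tight ring angles. It thought that C6 would be pushed toward a trigonal, partly cationic shape. It also thought that the lone pairs of the two heteroatoms would be poorly aligned across so tight a ring. The forecaster expected some relief from the hydroxyl group on C6, which it thought would steady positive charge on the migrating carbon. That relief was expected to stretch both partial bonds and to take something off the cost of the shift. The methyl group on C8 was thought to be a spectator.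

B: And the look of the saddle point?

A: The forecaster expected the imidate to lie above the amide, and it reasoned that this would push the transition state somewhat toward the product. It also reasoned that the four-centre geometry would keep the two partial bonds alike in length. Its guess was a central transition state. The breaking bond should be the longer of the two partial bonds, and the forming one was expected to be slightly shorter.

B: Then the geometry. Where is the migrating carbon relative to the oxygen?

A: The optimised saddle point has C6-O5 at 2.13 Å at the transition state. On that distance, the forecast of 1.98 Å for C6-O5 came out 0.15 Å too short, which counts as a hit.

B: And on the nitrogen side?

A: There the structure shows C6-N9 at 2.36 Å, against C6-N9 at 1.46 Å at the reactant end of the path. The blind forecast of 2.05 Å for C6-N9 at the transition state came out 0.31 Å too short.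

B: Lengths are one measure. How far have the bonds come electronically?

A: A convention before that: charges are IAO charges and bond orders are Wiberg bond orders in the IAO basis, at B3LYP-D3(BJ)/def2-SVP. The analysis finds C6-O5 with a bond order of 0.32 at the transition state and C6-N9 with a bond order of 0.26. Expressed as progress, C6-O5 has made 35% of its change in bond order, and C6-N9 has made 74% of its change in bond order.

B: What about the two bonds inside the amide unit?

A: The same analysis has C8-N9 with a bond order of 1.60 and C8-O5 with a bond order of 1.34.

B: Does the nitrogen carry charge as C6 departs?

A: The calculation puts -0.34 e on N9 at the reactant end of the path and -0.55 e on N9 at the transition state. For the migrating carbon the values are 0.07 e on C6 at the reactant end of the path and 0.13 e on C6 at the transition state.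

B: Which of the two bonds moves in the imaginary mode?

A: The saddle point has a single imaginary frequency of 531i cm-1, and of the stretching of the two forming and breaking bonds in the imaginary mode, C6-O5 makes up 72%.

B: Where on the path does all this place the saddle point?

A: Averaged over the pair, the two forming and breaking bonds have made 55% of their change in bond order on average at the transition state. As to its position, the blind forecast that the transition state would be central holds: the saddle point is central.

B: That leaves the energy. How are the energies counted?

A: Throughout, the level is ωB97M-V/def2-TZVP//B3LYP-D3(BJ)/def2-SVP in the gas phase and the energies are given in electronic energy, unless something else is named; a barrier is counted from the minimum at the reactant end of the path. The two ends of the path are separated by an 18.1 kcal/mol reaction energy in electronic energy between the minima at the two ends of the path at ωB97M-V/def2-TZVP//B3LYP-D3(BJ)/def2-SVP in the gas phase.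

B: And how high is the climb?

A: The shift of C6 has to pass a 66.1 kcal/mol barrier in electronic energy above the minimum at the reactant end of the path at ωB97M-V/def2-TZVP//B3LYP-D3(BJ)/def2-SVP in the gas phase. Against this value, the blind forecast of 55.0 kcal/mol for the barrier in electronic energy above the minimum at the reactant end of the path at ωB97M-V/def2-TZVP//B3LYP-D3(BJ)/def2-SVP in the gas phase came out 11.1 kcal/mol too low.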